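`CC[C:7](C(=O)OC)=[N+:8]=[N-:2].CO[C:1]#[CH:3]`

The diazo carbon C7 of `CC[C:7](=[N+:8]=[N-:2])C(=O)OC` carries an ethyl group and a methyl ester group, and it is joined to N8, with the terminal nitrogen N2 beyond that atom. In `[CH:3]#[C:1]OC` the two alkyne carbons differ: C1 bears a methoxy group through its oxygen, and C3 bears a single hydrogen. The reaction as drawn is `CC[C:7](C(=O)OC)=[N+:8]=[N-:2].CO[C:1]#[CH:3]>>CC[C@@:7]1(C(=O)OC)[N:8]=[N:2][C:1](OC)=[CH:3]1`. As drawn, from left to right, this step is a 1,3-dipolar cycloaddition of a diazo compound to an alkyne.

Reading the two sides against each other, two bonds form: C7-C3 joins the substituted carbon of the diazo unit to the hydrogen-bearing alkyne carbon, and N2-C1 joins the terminal nitrogen to the methoxy-bearing alkyne carbon. These two new bonds close a ring of five atoms, C7, N8, N2, C1 and C3, drawn as `CC[C@:7]1(C(=O)OC)[CH:3]=[C:1](OC)[N:2]=[N:8]1`. In that ring C7-N8 drops to a single bond, and C3-C1, a triple bond on the left, is a double bond on the right. N8-N2 is drawn double on both sides, while the formal charges on N8 and N2 are gone from the drawn product. C7 ends up with four substituents, namely the ethyl group, the ester group, N8 and C3; the methoxy group stays on C1, and the hydrogen stays on C3.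

The setting, unless another is named: electronic energy, B3LYP-D3(BJ)/def2-SVP, the gas phase, with a barrier measured from the complex of the two partners. By bond order is meant the Wiberg bond order in the IAO basis.

Where does the transition state lie on the path? 29% of the stretch of the path in which the bonds change lies before the transition state. The distances to read there are those of C7-C3 and N2-C1: the point at 29% of the stretch of the path in which the bonds change has an electronic energy at B3LYP-D3(BJ)/def2-SVP in the gas phase of 21.1 kcal/mol above the complex of the two partners, with 2.23 Å for C7-C3 (bond order 0.29), 2.37 Å for N2-C1 (0.24). The reacting atoms form a ring of five atoms in this structure, with the ester group s-trans: its carbonyl oxygen lies on the side of its bond to C7 away from the double bond C7-N8.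

How high is the barrier? The calculation gives a 21.1 kcal/mol barrier at B3LYP-D3(BJ)/def2-SVP in the gas phase, in electronic energy, above the complex of the two partners, and beside it a 23.1 kcal/mol barrier at ωB97M-V/def2-TZVP//B3LYP-D3(BJ)/def2-SVP in the gas phase, in electronic energy, above the complex of the two partners.

Is the transition state early or late? Early or late is judged here by the bond orders: on average the two forming bonds have come 25% of their way at the transition state (early under 40%, late over 60%), which makes it early; the place on the way, in per cent of the stretch, is a second measure.

Next the bonds to read are C7-C3 and N2-C1 once more: the point at 96% of the stretch of the path in which the bonds change has an electronic energy at B3LYP-D3(BJ)/def2-SVP in the gas phase of 38.0 kcal/mol below the complex of the two partners, with 1.55 Å for C7-C3 (bond order 0.97), 1.59 Å for N2-C1 (0.95). From the point at 96% of that stretch the energy has 9.8 kcal/mol yet to fall to the minimum at the product end of the path. The step has a reaction energy of -47.8 kcal/mol at B3LYP-D3(BJ)/def2-SVP in the gas phase, in electronic energy, between the minima at the two ends of the path.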